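The question: what is the barrier of the step `CC(C)/[N:1]=[C:6](\C)[N-:5][N+:2]#[C:4]c1ccccc1>>CC(C)[n:1]1[c:6](C)[n:5][n:2][c:4]1-c1ccccc1`, and how does its value depend on what is counted?

C4 carries the phenyl group and is triply bonded to N2, which bears the formal positive charge. N2 is bonded to N5, which bears the formal negative charge. N5 is bonded to C6, and C6 carries a methyl group and is double-bonded to N1. N1 carries the isopropyl group. The two ends of this open chain are C4 and N1. C4-N1 forms, so a ring closes. The product `Cc1nnc(-c2ccccc2)n1C(C)C` holds a five-membered ring. As drawn, from left to right, this step is a ring closure of an N-imidoyl nitrile imine to a 4H-1,2,4-triazole.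

Three questions are open. How high is the saddle point on the way to this new bond? What happens to that number when the kind of energy changes? What happens to it when the geometries stay and the level changes?

Energies are given in electronic energy at ωB97M-V/def2-TZVP//B3LYP-D3(BJ)/def2-SVP in the gas phase and a barrier is counted from the reactant at its lowest located minimum, unless something else is named. On this footing the step has a 3.8 kcal/mol barrier at ωB97M-V/def2-TZVP//B3LYP-D3(BJ)/def2-SVP in the gas phase, in electronic energy, above the reactant at its lowest located minimum.

Now the kind of energy. Zero-point energy is the vibrational energy that a molecule keeps even at absolute zero. With this term included, the step has a 3.4 kcal/mol barrier at ωB97M-V/def2-TZVP//B3LYP-D3(BJ)/def2-SVP in the gas phase, in electronic energy with zero-point energy, above the reactant at its lowest located minimum. Thermal terms come next, and the calculation places the step at a 2.9 kcal/mol barrier at ωB97M-V/def2-TZVP//B3LYP-D3(BJ)/def2-SVP in the gas phase, in enthalpy, above the reactant at its lowest located minimum. The step then shows a 4.6 kcal/mol barrier at ωB97M-V/def2-TZVP//B3LYP-D3(BJ)/def2-SVP in the gas phase, in free energy (harmonic, 1 atm), above the reactant at its lowest located minimum. With the low modes treated after Grimme, the step shows a 4.1 kcal/mol barrier at ωB97M-V/def2-TZVP//B3LYP-D3(BJ)/def2-SVP in the gas phase, in free energy (low modes after Grimme, 1 atm), above the reactant at its lowest located minimum. The last change is the standard state. The harmonic treatment now comes to a 4.6 kcal/mol barrier at ωB97M-V/def2-TZVP//B3LYP-D3(BJ)/def2-SVP in the gas phase, in free energy (harmonic, 1 M), above the reactant at its lowest located minimum. The treatment after Grimme comes to a 4.1 kcal/mol barrier at ωB97M-V/def2-TZVP//B3LYP-D3(BJ)/def2-SVP in the gas phase, in free energy (low modes after Grimme, 1 M), above the reactant at its lowest located minimum.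

Now the level of theory, with the structures held fixed. One set of structures, the saddle point and the minima on both sides as optimised at B3LYP-D3(BJ)/def2-SVP, gives a barrier in electronic energy above the reactant at its lowest located minimum in the gas phase of 4.3 kcal/mol at B3LYP-D3(BJ)/def2-SVP, 5.4 kcal/mol at B3LYP/6-31G(d), 5.3 kcal/mol at M06-2X/6-31G(d) and 3.8 kcal/mol at ωB97M-V/def2-TZVP. Set against the geometry's own level, from B3LYP-D3(BJ)/def2-SVP to B3LYP/6-31G(d)//B3LYP-D3(BJ)/def2-SVP the barrier, counted from the reactant at its lowest located minimum, rises by 1.1 kcal/mol; both barriers are in electronic energy in the gas phase. A second comparison starts from the same geometries: from B3LYP-D3(BJ)/def2-SVP to M06-2X/6-31G(d)//B3LYP-D3(BJ)/def2-SVP the barrier, counted from the reactant at its lowest located minimum, moves by 1.0 kcal/mol: the two values count as about the same; both barriers are in electronic energy in the gas phase.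

The step ends at the product. The step has a reaction energy of -51.4 kcal/mol at B3LYP-D3(BJ)/def2-SVP in the gas phase, in electronic energy, between the minima at the two ends of the path. The path has a reaction energy of -59.7 kcal/mol at ωB97M-V/def2-TZVP//B3LYP-D3(BJ)/def2-SVP in the gas phase, in electronic energy, between the minima at the two ends of the path.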